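The bonds to follow carry their atom labels in the reaction as drawn: `CC(C)[C:7]1=[CH:8][C:2](=O)[C@H:3]1Cl>>CC(C)/[C:7]([CH:8]=[C:2]=O)=[CH:3]/Cl`. C2-C3 breaks, and the four-membered ring of the left side is gone with it. C2-C8 rises to a double bond, C7-C3 rises to a double bond, and C8-C7 drops to a single bond. On the left, C3 carries the chlorine, C7 the isopropyl group and C2 the carbonyl oxygen. On the right the same atoms make an open chain that runs C3, C7, C8, C2 and then the oxygen, with the chlorine still on C3 and the isopropyl group still on C7. As drawn, from left to right, this step is an electrocyclic ring opening of a cyclobutenone to a vinylketene.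

The saddle point and the minima on both sides were optimised at B3LYP-D3(BJ)/def2-SVP, and each of the other levels is a single point on those structures. How high is the barrier to breaking C2-C3? How far does that number differ from one level to the next? Where does the right side of the reaction stand against the left? The level is B3LYP-D3(BJ)/def2-SVP in the gas phase and the energies are given in electronic energy, unless something else is named; a barrier is counted from the reactant at its lowest located minimum.

Begin with what each change of level does to the barrier. The first two single points share one functional name and differ in basis set. Going from B3LYP-D3(BJ)/def2-SVP to M06-2X/6-31G(d)//B3LYP-D3(BJ)/def2-SVP, in electronic energy in the gas phase, raises the barrier, counted from the reactant at its lowest located minimum, by 3.3 kcal/mol. Going from B3LYP-D3(BJ)/def2-SVP to M06-2X/def2-TZVP//B3LYP-D3(BJ)/def2-SVP, in electronic energy in the gas phase, raises the barrier, counted from the reactant at its lowest located minimum, by 1.5 kcal/mol. The third single point has its basis set in common with the geometry's own level. Going from B3LYP-D3(BJ)/def2-SVP to PBE0-D3(BJ)/def2-SVP//B3LYP-D3(BJ)/def2-SVP, in electronic energy in the gas phase, raises the barrier, counted from the reactant at its lowest located minimum, by 2.9 kcal/mol. The last two again share one functional name and differ in basis set. Going from B3LYP-D3(BJ)/def2-SVP to ωB97X-D/6-311+G(d,p)//B3LYP-D3(BJ)/def2-SVP, in electronic energy in the gas phase, raises the barrier, counted from the reactant at its lowest located minimum, by 3.9 kcal/mol. Going from B3LYP-D3(BJ)/def2-SVP to ωB97X-D/def2-SVP//B3LYP-D3(BJ)/def2-SVP, in electronic energy in the gas phase, raises the barrier, counted from the reactant at its lowest located minimum, by 5.1 kcal/mol.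

Now the barriers themselves, in the same order, beginning from the geometry's own level. The calculation there has a barrier of 33.4 kcal/mol in electronic energy above the reactant at its lowest located minimum at B3LYP-D3(BJ)/def2-SVP in the gas phase. The first single point comes to a barrier of 36.7 kcal/mol in electronic energy above the reactant at its lowest located minimum at M06-2X/6-31G(d)//B3LYP-D3(BJ)/def2-SVP in the gas phase. The second comes to a barrier of 35.0 kcal/mol in electronic energy above the reactant at its lowest located minimum at M06-2X/def2-TZVP//B3LYP-D3(BJ)/def2-SVP in the gas phase. The third yields a barrier of 36.3 kcal/mol in electronic energy above the reactant at its lowest located minimum at PBE0-D3(BJ)/def2-SVP//B3LYP-D3(BJ)/def2-SVP in the gas phase. The fourth yields a barrier of 37.3 kcal/mol in electronic energy above the reactant at its lowest located minimum at ωB97X-D/6-311+G(d,p)//B3LYP-D3(BJ)/def2-SVP in the gas phase. The fifth has a barrier of 38.5 kcal/mol in electronic energy above the reactant at its lowest located minimum at ωB97X-D/def2-SVP//B3LYP-D3(BJ)/def2-SVP in the gas phase.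

Last, the two sides of the step, `CC(C)C1=CC(=O)[C@H]1Cl` and `CC(C)/C(C=C=O)=C/Cl`, set against each other in the same order. The geometry's own level has a reaction energy in electronic energy between the separate, relaxed molecules of the two sides at B3LYP-D3(BJ)/def2-SVP in the gas phase that comes to -3.0 kcal/mol. The first single point has a reaction energy in electronic energy between the separate, relaxed molecules of the two sides at M06-2X/6-31G(d)//B3LYP-D3(BJ)/def2-SVP in the gas phase that comes to 0.0 kcal/mol. The second has a reaction energy in electronic energy between the separate, relaxed molecules of the two sides at M06-2X/def2-TZVP//B3LYP-D3(BJ)/def2-SVP in the gas phase that comes to -3.2 kcal/mol. The third has a reaction energy in electronic energy between the separate, relaxed molecules of the two sides at PBE0-D3(BJ)/def2-SVP//B3LYP-D3(BJ)/def2-SVP in the gas phase that comes to 1.1 kcal/mol. The fourth has a reaction energy in electronic energy between the separate, relaxed molecules of the two sides at ωB97X-D/6-311+G(d,p)//B3LYP-D3(BJ)/def2-SVP in the gas phase that comes to 1.5 kcal/mol. The fifth has a reaction energy in electronic energy between the separate, relaxed molecules of the two sides at ωB97X-D/def2-SVP//B3LYP-D3(BJ)/def2-SVP in the gas phase that comes to 1.4 kcal/mol.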